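The groups at the reacting atoms can be read straight off the drawing: `COC(OC)[C:5](=[C:3]=[O:9])[C:8](C)=[O:2].C[CH:1]=[O:4]>>COC(OC)[C:5]1=[C:8](C)[O:2][C@H:1](C)[O:4][C:3]1=[O:9]`. As drawn, from left to right, this step is a [4+2] cycloaddition of an alpha-oxoketene with a carbonyl compound to a 1,3-dioxin-4-one. In the ketene `COC(OC)[C:5](=[C:3]=[O:9])[C:8](C)=[O:2]`, C3 carries O9 and is double-bonded to C5. Beyond C3, C5 carries two groups: a dimethoxymethyl group, whose central carbon bears two methoxy groups and one hydrogen, and an acetyl group, whose carbonyl carbon C8 bears a methyl group and the oxygen O2. The partner `C[CH:1]=[O:4]` is acetaldehyde: C1 bears a methyl group and a hydrogen and is double-bonded to O4. The chain O2, C8, C5, C3 runs from the acetyl oxygen to the ketene carbon, and its two ends meet the two atoms of the aldehyde carbonyl. Two bonds form. O2-C1 joins the acetyl oxygen to the aldehyde carbon, and C3-O4 joins the ketene carbon to the aldehyde oxygen. In the same step, C1-O4 drops to a single bond and O2-C8 drops to a single bond. C8-C5 rises to a double bond, and C5-C3 drops to a single bond. The product holds a new six-membered ring with O2 and O4 both on C1, which keeps its methyl group and hydrogen and is drawn with a defined configuration. C3 is now a ring carbonyl carbon bearing O9, and the new ring double bond C8-C5 carries the methyl group on C8 and the dimethoxymethyl group on C5. Counted from the complex of the two partners: electronic energies, gas phase, geometries from B3LYP-D3(BJ)/def2-SVP throughout. Counted from the separated molecules this step's barrier at M06-2X/def2-TZVP is 6.9 kcal/mol: the two first bind to a complex 5.4 kcal/mol below them, and it is from that complex that the climb to the saddle point starts; so the barriers here count from it. From M06-2X/def2-TZVP to ωB97M-V/def2-TZVP this step's barrier goes from 12.3 kcal/mol to 11.2 kcal/mol: by -1.1 kcal/mol. The 248 steps of its class computed alike show -1.1 kcal/mol in the median for that change, eight of ten between -1.5 kcal/mol and -0.7 kcal/mol: this step lies inside that span. What to allow for on a next step of this class computed alike: 0.4 kcal/mol around the barrier at M06-2X/def2-TZVP with the class's median added, as in eight of ten or more of these steps. For this step the sum is 11.2 kcal/mol and the barrier at ωB97M-V/def2-TZVP 11.2 kcal/mol: 0.0 kcal/mol apart, within the allowance; with nothing added the two barriers lie 1.1 kcal/mol apart; this step is one of the 248 steps counted.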